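`[CH:6]#[N+:5][O-:9].CC[C:7](C(C)(C)C)=[S:3]`

Student: How do I think this reaction through from the structures alone, bond by bond, up to its barrier?

Tutor: Begin with the bonds that change. C6-S3 and O9-C7 are the two bonds that form. S3-C7 drops to a single bond. C6-N5 is drawn triple on the left and double on the right, and N5-O9 is drawn single on both sides. Here is the reaction as drawn, with labels on the reacting atoms: `[CH:6]#[N+:5][O-:9].CC[C:7](C(C)(C)C)=[S:3]>>CC[C@:7]1(C(C)(C)C)[O:9][N:5]=[CH:6][S:3]1`.

Take the left side one molecule at a time. In `[CH:6]#[N+:5][O-:9]`, C6 carries one hydrogen and a triple bond to N5. N5 bears a positive formal charge, and O9, bonded to N5, bears a negative one. The three atoms C6, N5 and O9 form an unbranched chain, and C6 and O9 are its two ends. In `CC[C:7](=[S:3])C(C)(C)C`, C7 carries an ethyl group and a tert-butyl group, and S3 is double bonded to C7.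

Now the right side. The drawn product holds a five-membered ring. Walk round it: C7 to O9, O9 to N5, N5 to C6, C6 to S3, and S3 back to C7. The ethyl group and the tert-butyl group stay on C7, and C6 keeps its hydrogen. Each end of the chain is now bonded to one atom of the thiocarbonyl group: C6 to S3, O9 to C7.

The step drawn here, read from left to right, is a 1,3-dipolar cycloaddition of a nitrile oxide to a thiocarbonyl group.

Two conventions go with the numbers from here on. Unless something else is named, an energy here is an electronic energy at B3LYP-D3(BJ)/def2-SVP in the gas phase, and a barrier is counted from the complex of the two partners. The charges are IAO charges and the bond orders are of Wiberg's kind, in the IAO basis.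

Now follow the path from the reactant end, and keep your eye on the atom pairs C6 and S3, O9 and C7. Along the computed path, at 26% of the stretch of the path in which the bonds change the electronic energy at B3LYP-D3(BJ)/def2-SVP in the gas phase is 7.9 kcal/mol above the complex of the two partners, with C6-S3 at 2.48 Å (bond order 0.24), O9-C7 at 2.45 Å (0.16).

Where does the transition state lie? In the calculation, the transition state lies at 29% of the stretch of the path in which the bonds change.

How high is that saddle point? The calculation gives an 8.0 kcal/mol barrier in electronic energy above the complex of the two partners at B3LYP-D3(BJ)/def2-SVP in the gas phase, beside a 10.2 kcal/mol barrier in electronic energy above the complex of the two partners at ωB97M-V/def2-TZVP//B3LYP-D3(BJ)/def2-SVP in the gas phase.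

How far have the bond changes come there? Judged by how far the bond changes have come at the transition state, 23% on average (under 40% early, over 60% late), the transition state is early; the per cent of the stretch says where it lies on the way, which is another measure. The path has a single stage.

Look once more at the atom pairs C6 and S3, O9 and C7. On the computed path, at 97% of the stretch of the path in which the bonds change the electronic energy at B3LYP-D3(BJ)/def2-SVP in the gas phase is 29.2 kcal/mol below the complex of the two partners, with C6-S3 at 1.79 Å (bond order 1.04), O9-C7 at 1.61 Å (0.83). The point at 97% of that stretch is not the path's end: its energy stands 5.9 kcal/mol above the minimum at the product end of the path. The step has a reaction energy of -35.1 kcal/mol in electronic energy between the minima at the two ends of the path at B3LYP-D3(BJ)/def2-SVP in the gas phase. With the geometries unchanged, a better level, ωB97M-V/def2-TZVP, gives this step a reaction energy of -42.9 kcal/mol.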